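At the reactant end of the path, before any bond has started to change, the reaction as drawn is `CC(C)O[C@@H:9]1[CH:1]=[CH:5][CH2:2][S:7]1(=O)=O>>CC(C)O/[CH:9]=[CH:1]/[CH:5]=[CH2:2].O=[S:7]=O`. The step drawn here, read from left to right, is a cheletropic loss of sulfur dioxide from a 3-sulfolene to a diene. The reactant `CC(C)O[C@@H:9]1[CH:1]=[CH:5][CH2:2][S:7]1(=O)=O` is a five-membered ring of four carbon atoms and one sulfur atom. Going round the ring from the sulfur, S7 is bonded to C9, C9 to C1, C1 to C5 through a double bond, C5 to C2, and C2 back to S7. S7 also carries two oxygen atoms, each by a double bond, which makes it a sulfone sulfur with two ring carbons as its other neighbours. The two carbons on sulfur differ. C9 bears one hydrogen and an isopropoxy group, and it is a stereocentre; C2 is a methylene carbon with two hydrogens and no other substituent. C1 and C5, the two alkene carbons, each bear one hydrogen. C1 stands next to C9, and C5 stands next to C2. The isopropoxy oxygen is joined on one side to C9 and on the other to a secondary carbon bearing two methyl groups. The one substituent on the ring carbons is thus this group, on a carbon that is bonded to sulfur and adjacent to the double bond.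

Two bonds break in this step, C9-S7 and C2-S7, and both are bonds to S7. No new connection between atoms forms: the four carbons C9, C1, C5 and C2 stay in one chain, in that order. Along this chain, C9-C1 rises to a double bond, C5-C2 rises to a double bond, and C1-C5 drops to a single bond. No hydrogen moves: C9, C1 and C5 keep one each, and C2 keeps two. S7 leaves with its two oxygen atoms as sulfur dioxide, `O=[S:7]=O`, bonded to neither carbon. The carbon chain remains as the diene `CC(C)O/[CH:9]=[CH:1]/[CH:5]=[CH2:2]`. In this product the isopropoxy group stays on C9, and the oxygen and C5 are drawn trans across C9-C1. C9 is no stereocentre in the product: its neighbours are one hydrogen, the oxygen and C1. C2 is a terminal methylene group of the diene. One molecule has become two.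

How far a bond has come means the share that it has made of its change in Wiberg bond order between the path's two ends; energies are electronic, at B3LYP-D3(BJ)/def2-SVP, in the gas phase, counted from the minimum at the reactant end of the path. 10.6 kcal/mol is the barrier, -4.1 kcal/mol the reaction energy. The saddle point in numbers: C9-S7 2.48 Å (bond order 0.26) and C2-S7 2.07 Å (bond order 0.51). There the two breaking bonds have come 48% of their way on the mean; in its class, 408 steps computed alike, the median is 54% and eight of ten lie between 50% and 58%: this step lies under the lower end of that span. Of these steps the half with a reaction energy of +1.1 kcal/mol or under has its saddle points at a median of 54%, the other half at 55%: within a point of each other: in this class the two halves do not part; this step is of the half with the lower reaction energies. Over 87 classes computed alike the classes' saddle points lie at a median of 27% in the most downhill third of the classes, by their median reaction energies (-107.9 kcal/mol to -31.5 kcal/mol), of 39% in the middle third and of 51% in the third at the uphill end (-9.5 kcal/mol to +39.7 kcal/mol); this step's class, at +1.1 kcal/mol, stands in the last third; for related steps textbooks know this direction, the more downhill the earlier the saddle point, as the Hammond postulate. Eight of ten or more of the steps of this step's class keep within 4 points of its median; allow for as much on a next step of the class. This step's barrier is better taken from ωB97M-V/def2-TZVP, which on the same geometries gives 23.0 kcal/mol. For steps of this kind ωB97M-V/def2-TZVP puts the reaction energy about 13 kcal/mol higher than B3LYP-D3(BJ)/def2-SVP does, which would make it about +9 kcal/mol for this step. In electronic energy the step is therefore uphill, not downhill. At ωB97M-V/def2-TZVP the median reaction energy for this step's class would be about +14 kcal/mol in place of +1.1 kcal/mol.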